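On seeing the structures, the forecaster pictured a carbamoyl group handed from nitrogen to carbon inside one molecule. Let us look at what you can read off yourself. The reactant is `C[C:5](C)=[C:8](N)[N:2](N)[C:6](N)=O` and the product is `C[C:5](C)([C:6](N)=O)/[C:8](N)=[N:2]/N`. In the reactant C6, the carbonyl carbon, is bonded to N2. In the product it is bonded to C5, which also carries two methyl groups. Between the two pictures C6-C5 forms and N2-C6 breaks. The double bond drawn between C8 and C5 in the reactant is drawn between N2 and C8 in the product. Which atoms take part? Four of them: C5, C8, N2 and C6, and at the saddle point they form a ring of four atoms.

How did the forecast go from there? The forecaster reasoned that C5 would attack the carbonyl carbon as a nucleophile while the bond from nitrogen to that carbon gave way in the same event. A tight ring of four was expected to cost energy, since the migrating carbon would have to be partly bonded to both of its partners at once. The forecaster thought that the amide-like bond to be cleaved would be costly to break, and that the two methyl groups would add to the cost. It reasoned that the oxygen and the amino group on the carbonyl carbon would give some of this back. Weighing these, the forecaster expected a high but not prohibitive barrier. For the geometry, the new carbon-carbon bond was expected to be still long, and the old bond to nitrogen was expected to be clearly stretched beyond its resting length. The forecaster judged making and breaking to be about equally advanced, and it reasoned that the step would not release much energy. The transition state should therefore be central.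

Now to the calculation, and the geometry comes before the energies. The saddle point has C6-C5 at 2.07 Å and N2-C6 at 1.56 Å at the transition state. What do bond orders and charges mean in what comes next? Here the charges are IAO charges and the bond orders are of Wiberg's kind, in the IAO basis, at B3LYP-D3(BJ)/def2-SVP on the data set's geometries. For the new bond the calculation gives a bond order of 0.40 for C6-C5 at the transition state, and for the old one a bond order of 0.76 for N2-C6. The two other bonds of the ring show a bond order of 1.26 for N2-C8 and a bond order of 1.13 for C8-C5. On how far each has come: C6-C5 has made 43% of its change in bond order, and N2-C6 has made 18% of its change in bond order. C6-C5 is further along than N2-C6 at the transition state. Making and breaking are thus less evenly advanced than the forecaster had guessed. As for the pair, on average the two forming and breaking bonds stand at 31% of their change in bond order at the transition state. The charges come out as 0.45 e on C6, -0.16 e on N2 and -0.15 e on C5.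

How high is the barrier? A word on conventions before you hear it: unless something else is named, an energy here is an electronic energy at B3LYP-D3/TZVP in the gas phase, and a barrier is counted from the reactant as the data set optimised it on its own. The saddle point and the energies, at B3LYP-D3/TZVP, come from the RGD1 data set, which assigned the saddle point to this reaction with a trained classifier and reports no path followed from it at a DFT level; ours, on the data set's geometries, are the bond orders and charges, at B3LYP-D3(BJ)/def2-SVP. The calculation gives a barrier of 47.2 kcal/mol in electronic energy at B3LYP-D3/TZVP in the gas phase (above the reactant as the data set optimised it on its own). For the two sides it gives a reaction energy of -7.6 kcal/mol in electronic energy at B3LYP-D3/TZVP in the gas phase (between the molecules of the two sides, each as the data set optimised it on its own). The way back has a reverse barrier of 54.9 kcal/mol in electronic energy at B3LYP-D3/TZVP in the gas phase (above the product as the data set optimised it on its own).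

Now you can take the items one at a time. On the barrier: the blind forecast of 37.0 kcal/mol for the barrier in electronic energy at B3LYP-D3/TZVP in the gas phase (above the reactant as the data set optimised it on its own) was 10.2 kcal/mol too low. On the new bond: the blind forecast of 2.10 Å for C6-C5 at the transition state was 0.03 Å too long, which counts as a hit. On the breaking bond: the forecast of 1.90 Å for N2-C6 was 0.34 Å too long. On the place of the saddle point: the blind forecast that the transition state would be central does not hold: the saddle point is early.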